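Which bonds must be made and broken in `C/[N+:7]([CH2-:2])=[CH:8]/[C:10](C)=[O:3].Cl[C:4]#[CH:6]>>C[N:7]1[CH2:2][CH:6]=[C:4](Cl)[C@@H:8]1[C:10](C)=[O:3]`, and what is the barrier of this step? The step drawn here, read from left to right, is a 1,3-dipolar cycloaddition of an azomethine ylide to an alkyne. Two bonds form, C8-C4 and C2-C6, and no bond breaks outright. The ylide `[CH2-:2]/[N+:7](C)=[CH:8]\[C:10](C)=[O:3]` has two carbon ends on N7. C2 is a methylene end with a formal negative charge. C8 is joined to N7 by a double bond and carries one hydrogen and an acetyl group, whose carbonyl carbon is C10 and whose oxygen is O3. N7 bears a methyl group and the formal positive charge. The alkyne `[CH:6]#[C:4]Cl` has the triple bond C4-C6, with chlorine on C4 and hydrogen on C6. C8 bonds to the chlorine-bearing C4, and C2 bonds to the hydrogen-bearing C6. The product `C[C:10](=[O:3])[C@H:8]1[C:4](Cl)=[CH:6][CH2:2][N:7]1C` has a new five-membered ring of N7, C2, C6, C4 and C8, and it carries no formal charges. In this ring, C4-C6 is a double bond, N7 is a neutral amine nitrogen with three single bonds, and C8 is a stereocentre. In the steps of this class two molecules meet at the saddle point; either barrier is a height above the separated molecules; energies, harmonic frequencies and geometries are from B3LYP-D3(BJ)/def2-SVP, gas phase. A barrier with zero-point energy is the electronic barrier plus the change in the energy that vibrations retain at absolute zero. This step's barrier goes from 2.0 kcal/mol in electronic energy to 2.7 kcal/mol with zero-point energy: by +0.7 kcal/mol. With 209 of the class's steps counted the median correction is +1.2 kcal/mol; four in five range from +0.7 kcal/mol to +1.6 kcal/mol; the step told here lies at the lower end of that range. To estimate a further step of this class, add 1.2 kcal/mol to its electronic barrier and expect to be within 0.5 kcal/mol, as for at least four in five counted steps. Checked on this step itself: 3.2 kcal/mol from the rule, 2.7 kcal/mol from the calculation, a distance of 0.5 kcal/mol, inside the margin.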